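What changes between these two molecules, and which groups sit on the atoms involved?

Start from the drawing, with the groups on the reacting atoms: `C[O:6][CH:7]1O[O:9][CH:8]1O>>C[O:6][CH:8](O)[CH:7]1O[O:9]1`. The bonds that change in this step: two carbon-oxygen bonds form and two carbon-oxygen bonds break; the members of its class, steps that start from one molecule, drawn from two public data sets and recomputed here, share this pattern. The sorting looks at the changing bonds and at which of them share an atom, at nothing beyond in the molecule; the members hold up to 9 non-hydrogen atoms.

The reactant is a dioxetane: its four-membered ring holds C7, C8, O9 and an unlabelled oxygen, and that oxygen is bonded to O9 and to C7. C7 bears one hydrogen and a methoxy group, whose oxygen is O6. Its neighbour C8 bears one hydrogen and a hydroxyl group. Each ring carbon thus carries two oxygens, one in the ring and one outside it. O9 has no substituent: its two bonds go to C8 and to the unlabelled oxygen.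

At C7, C7-O9 forms and C7-O6 breaks. At C8, C8-O6 forms and C8-O9 breaks.

The new ring in the product has three members, C7, O9 and the unlabelled oxygen, which makes the product a dioxirane. C7 now bears both of its oxygens within that ring, next to its hydrogen and C8. C8 stands outside the ring and now bears the methoxy group through O6, beside its hydroxyl group and hydrogen.

The two barriers are taken from the minimum at the reactant end of the path; one level serves throughout, B3LYP-D3(BJ)/def2-SVP in the gas phase, for geometries and harmonic frequencies too; in this class one molecule passes through the saddle point. To the electronic barrier is added the change in zero-point energy, the energy that a molecule's vibrations keep even at absolute zero. This step has an electronic barrier of 69.2 kcal/mol; with zero-point energy it stands at 66.4 kcal/mol: a correction of -2.8 kcal/mol. Among 127 steps of this class the correction runs from -4.2 kcal/mol to -2.8 kcal/mol in four cases of five, with -3.4 kcal/mol as its median; the step told here lies at the upper end of that range. Taking 3.4 kcal/mol off the electronic barrier of each of these steps gave the one with zero-point energy to within 0.8 kcal/mol in at least four cases in five: the margin to keep. 69.2 kcal/mol less 3.4 kcal/mol leaves 65.8 kcal/mol; computed: 66.4 kcal/mol; the gap, 0.6 kcal/mol, lies inside the margin.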